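Which groups sit on and next to the reacting atoms in `[H]/N=C(/C)[C:3]1(N)[CH2:5][O:2][CH2:1]1>>[H]/N=C(/C)[C:3](N)=[CH2:1].[O:2]=[CH2:5]`? The reactant `[H]/N=C(/C)[C:3]1(N)[CH2:5][O:2][CH2:1]1` holds a saturated four-membered ring of C3, C5, O2 and C1, in which the oxygen O2 stands between the two methylene carbons C5 and C1. C3 is the quaternary carbon of the ring. It carries an amino group and a side chain, whose carbon bears a methyl group and a double bond to an imine nitrogen with one hydrogen. C1 and C5 carry two hydrogens each.

A carbon-carbon bond breaks, a carbon-oxygen bond breaks, a carbon-carbon single bond becomes a double bond and a carbon-oxygen single bond becomes a double bond: this step and the other members of its class, steps that start from one molecule, taken from two public data sets and computed anew, share this pattern of bonds. The sorting looks at the changing bonds and at which of them share an atom, at nothing beyond in the molecule; the members hold up to 9 non-hydrogen atoms.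

Which bonds of the ring are these? C3-C5 breaks, and C1-O2 breaks. These two are opposite sides of the ring and share no atom. C3-C1 rises to a double bond, and C5-O2 rises to a double bond. All four reacting atoms are the atoms of the drawn ring.

What shape do they take at the saddle point? There the reacting atoms form a ring of four atoms.

What is new in the products? One molecule has become two. In `[H]/N=C(/C)[C:3](=[CH2:1])N` the new carbon-carbon double bond ends in a methylene group, C1, and stands directly beside the imine double bond. C5 and O2 now form a separate molecule, formaldehyde, `C=O`.

In this class one molecule passes through the saddle point; its barriers here are measured from the minimum at the reactant end of the path, at B3LYP-D3(BJ)/def2-SVP, on that level's own geometries and harmonic frequencies, the gas ideal at 1 atm, 298.15 K. A Gibbs free energy of activation adds to the electronic barrier the changes in zero-point energy, thermal enthalpy and, times minus the temperature, entropy. In electronic energy the barrier is 64.1 kcal/mol, in free energy 59.8 kcal/mol: this step's correction comes to -4.3 kcal/mol. -1.0 kcal/mol is the entropy term by itself: translation and nearly all rotation of the single molecule carry through to the saddle point unchanged. The class is counted over 90 steps: their median correction is -3.5 kcal/mol, and four in five of them fall between -4.6 kcal/mol and -2.7 kcal/mol; the step told here lies inside that range. With only the electronic barrier of a further step in hand: take off 3.5 kcal/mol, keep 1.1 kcal/mol as margin; at least four of five counted steps lay inside. On this step the rule predicts 60.6 kcal/mol, the calculation finds 59.8 kcal/mol, 0.8 kcal/mol away, inside the margin.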